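`C/[CH:13]=[CH:7]/[CH2:12][O:11][c:6]1[cH:9][cH:2][c:1](CO)[cH:3][cH:5]1`

Let me start with the bonds. C9-C13 forms. O11-C12 breaks. Those are the two events that change the connectivity, and I write them down as fixed.

The starting material is `C/[CH:13]=[CH:7]/[CH2:12][O:11][c:6]1[cH:9][cH:2][c:1](CO)[cH:3][cH:5]1`. I read it atom by atom. O11 sits on the ring carbon C6. O11 also holds the methylene carbon C12. C12 is joined to C7, and C7 is double-bonded to C13, which carries a methyl group. C9 is a ring carbon next to C6. Opposite C6 in the ring is C1, and C1 carries the hydroxymethyl group.

The product is `C[C@H:13]([CH:7]=[CH2:12])[C@H:9]1[C:6](=[O:11])[CH:5]=[CH:3][C:1](CO)=[CH:2]1`. Now C13 is attached to C9. C6-O11 rises to a double bond. C12-C7 rises to a double bond. C7-C13 drops to a single bond. I trace the atoms that take part: C9, C6, O11, C12, C7, C13. That makes six atoms, and at the transition state they form a ring with a chair shape. The remaining labelled ring carbons, C2, C1, C3 and C5, lie outside that loop, and the ring double bonds are drawn in new positions among them.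

My questions are these. Do C9-C13 and O11-C12 change together, or one after the other? Where on the path does the transition state lie? How high is the barrier?

I need conventions in place. For the bonding, bond orders are Wiberg bond orders in the IAO basis. For the energetics, energies are given in electronic energy at B3LYP-D3(BJ)/def2-SVP in the gas phase, unless something else is named, and a barrier is counted from the minimum at the reactant end of the path.

Now I walk the path from the reactant end. I pick a point near the start of the stretch and look at two things: the distance between C9 and C13, and the state of the ether linkage from O11 to C12. In the calculation, at 1% of the stretch of the path in which the bonds change the electronic energy at B3LYP-D3(BJ)/def2-SVP in the gas phase is 11.9 kcal/mol above the minimum at the reactant end of the path, with C9-C13 at 2.66 Å (bond order 0.03), O11-C12 at 1.49 Å (0.88).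

I move on. What I want to see next is a point on the product side of the path, with the same two contacts in view. How does the C9 to C13 contact stand there, and what remains between O11 and C12? Computed, at 75% of that stretch the energy is 30.8 kcal/mol, with C9-C13 at 1.99 Å (bond order 0.60), O11-C12 at 2.39 Å (0.11).

That leaves the position of the top. On this path, the transition state comes at 56% of the stretch of the path in which the bonds change.

Now the sequence question. As for the two bonds, along the path C9-C13 lags behind O11-C12.

Last, the height. The optimised saddle point stands for a barrier of 33.7 kcal/mol in electronic energy above the minimum at the reactant end of the path at B3LYP-D3(BJ)/def2-SVP in the gas phase. The second treatment on the same geometry yields a barrier of 39.5 kcal/mol in electronic energy above the minimum at the reactant end of the path at ωB97M-V/def2-TZVP//B3LYP-D3(BJ)/def2-SVP in the gas phase.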